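The question is how high the barrier of `[CH:2]#[N+:5][O-:3].O=C1C=CC(=O)[CH:1]=[C:6]1F>>O=C1C=CC(=O)[C@H:1]2[CH:2]=[N:5][O:3][C@@:6]12F` lies and what its transition state looks like. The forecaster could see the structures, the bonds that change, the level and the medium; it could see no number of the calculation.

The step drawn here, read from left to right, is a 1,3-dipolar cycloaddition of a nitrile oxide to an alkene. Partner A is `[CH:2]#[N+:5][O-:3]`, which bears C2, O3 and N5, and partner B is `O=C1C=CC(=O)[C:6](F)=[CH:1]1`, which bears C1 and C6. In the drawing C2 carries a hydrogen and is triply bonded to N5, and N5 carries O3 with its negative formal charge. C6 carries the fluorine and C1 a hydrogen, and each of the two stands next to a carbonyl carbon of the six-membered ring. The new bonds C2-C1 and O3-C6 close a five-membered ring that contains N5 and shares C1 and C6 with the six-membered ring.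

The forecaster reasoned that two flanking carbonyl groups would make the double bond of partner B strongly electron-poor. It expected charge to flow from the dipole into that alkene. It mistook the carbon end C2 for the more nucleophilic terminus, which in a nitrile oxide is the oxygen, and thought C2 would seek C1. The forecaster argued that oxygen and fluorine on one carbon would be a favourable arrangement. It expected the carbon-carbon contact at the saddle point to be clearly the shorter of the two forming bonds. The forecaster judged that the electron-poor alkene would bring the barrier down. It expected counting from a complex of the partners and the fluorine on C6 to push the barrier back up somewhat. The forecaster concluded that both forming bonds would still be long and the new ring only partly made at the saddle point, and that the transition state would be central.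

The answer begins with the energies: here the level is ωB97M-V/def2-TZVP//B3LYP-D3(BJ)/def2-SVP in the gas phase, energies are told in electronic energy and a barrier is measured from the complex of the two partners, save where something else is named. The path runs in one stage. For the height of the step, one set of structures, the saddle point and the minima on both sides as optimised at B3LYP-D3(BJ)/def2-SVP, gives a barrier in electronic energy above the complex of the two partners in the gas phase of 14.5 kcal/mol at B3LYP-D3(BJ)/def2-SVP, 12.6 kcal/mol at B3LYP-D3(BJ)/6-31G(d), 13.5 kcal/mol at PBE0-D3(BJ)/def2-SVP, 17.5 kcal/mol at ωB97X-D/6-311+G(d,p) and 17.4 kcal/mol at ωB97M-V/def2-TZVP. The blind forecast of 11.0 kcal/mol for the barrier in electronic energy above the complex of the two partners at ωB97M-V/def2-TZVP//B3LYP-D3(BJ)/def2-SVP in the gas phase lies 6.4 kcal/mol under the calculated value.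

The whole step comes to a reaction energy of -42.2 kcal/mol at ωB97M-V/def2-TZVP//B3LYP-D3(BJ)/def2-SVP in the gas phase, in electronic energy, between the minima at the two ends of the path. On the reshaping of the partners, the electronic distortion energy of partner B at B3LYP-D3(BJ)/def2-SVP in the gas phase, 5.1 kcal/mol, is smaller than that of partner A, 19.0 kcal/mol. Once distorted, the partners meet with an electronic interaction energy of -16.4 kcal/mol between the two distorted partners at the transition state at B3LYP-D3(BJ)/def2-SVP in the gas phase.

The optimised saddle point has C2-C1 at 2.13 Å at the transition state. The forecast of 2.15 Å for C2-C1 is 0.02 Å longer than the calculated value and counts as a hit. The other new contact comes in as O3-C6 at 2.37 Å. On that bond, the forecast of 2.35 Å for O3-C6 is 0.02 Å shorter than the calculated value and counts as a hit. The two bonds finish with C2-C1 at 1.51 Å at the product end of the path and O3-C6 at 1.41 Å.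

How far the bonds have come needs a scale: the charges are IAO charges and the bond orders are of Wiberg's kind, in the IAO basis, at B3LYP-D3(BJ)/def2-SVP. The bond order of C2-C1 at the transition state, 0.33, is larger than that of O3-C6, 0.19. Inside the partners the same structure has C2-N5 with a bond order of 2.14 at the transition state, C1-C6 with a bond order of 1.46 and N5-O3 with a bond order of 1.43. C2-C1 stands at 33% of its change in bond order, and O3-C6 stands at 19% of its change in bond order. On average the two forming bonds stand at 26% of their change in bond order, with a synchronicity of 0.73 at the transition state. The blind forecast that the transition state would be central does not hold: the saddle point is early.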